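`Brc1ccc([C:5](/[CH:3]=[CH:4]\[CH:9]=[CH2:1])=[CH2:8])cc1`

Study notes, ring closure of a triene. The bromophenyl group sits on C5, with the bromine para to that attachment point. Next to it, C5 is double-bonded to the methylene end C8 and single-bonded to C3. C3, C4 and C9 each carry one hydrogen, and C1 is the other methylene end. As drawn: `Brc1ccc([C:5](/[CH:3]=[CH:4]\[CH:9]=[CH2:1])=[CH2:8])cc1>>Brc1ccc([C:5]2=[CH:3][CH:4]=[CH:9][CH2:1][CH2:8]2)cc1`.

Left side: a run of six carbons, C8, C5, C3, C4, C9, C1, with three double bonds alternating with two single bonds. The aryl group is the sole substituent on that run, and it stands one atom in from the end C8. The middle double bond, between C3 and C4, is drawn cis, with C5 and C9 on the same side of it.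

Right side: a six-membered ring made of those same six carbons, with the bromophenyl group still on C5. The ring holds two double bonds, one between C3 and C5 and one between C4 and C9, and the two methylene carbons C1 and C8 are now neighbours.

What has to change? The two ends of the run meet: C1-C8 forms, and that is the one new bond. Nothing breaks outright. C9-C4 rises to a double bond, and C3-C5 rises to a double bond. C1-C9 drops to a single bond, C4-C3 drops to a single bond, and C5-C8 drops to a single bond. No hydrogen moves, no atom carries a formal charge on either side, and the bromophenyl ring keeps all its bonds as drawn. C5 holds a double bond on both sides of the arrow, to C8 on the left and to C3 on the right, so the aryl group ends up on a ring double bond.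

How high is the pass for this ring closure?

No structure was relaxed in a solvent: each number there rests on single points at the gas-phase geometries and is set against the gas phase; energies are electronic, at B3LYP-D3(BJ)/def2-SVP, the barrier counted from the minimum at the reactant end of the path; 0.5 kcal/mol or less counts as about the same.

The calculation finds a barrier of 18.6 kcal/mol in the gas phase for this ring closure.

With the conductor-like model, acetonitrile lowers the barrier by 0.3 kcal/mol; toluene lowers it by 0.2 kcal/mol: both count as about the same as in the gas phase.

With SMD, acetonitrile lowers the barrier by 1.0 kcal/mol; toluene lowers it by 0.8 kcal/mol.

For acetonitrile SMD leaves the barrier 0.7 kcal/mol below the conductor-like model's, the larger of the two gaps between the models.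

By charge is meant the IAO charge.

The labelled atoms are the six carbons C1, C3, C4, C5, C8 and C9 of the run: C1-C8 forms, C9-C4 and C3-C5 rise to double bonds, and C1-C9, C4-C3 and C5-C8 drop to single bonds.

At the transition state the labelled atoms bear about as much charge, signs aside, as at the reactant end of the path.

In every 100 steps computed alike whose labelled atoms bear about as much charge, signs aside, at the transition state, acetonitrile in the conductor-like model lowers the barrier in 51, raises it in 16 and leaves it about the same in 33: this step belongs to the 33 with about the same barrier; in SMD acetonitrile lowers this step's barrier.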